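In `COC[NH2+:1][BH3-:5].C1CC([N:6]=[CH2:8])C1>>COC[NH:1][BH2:5].C1CC([NH:6][CH3:8])C1`, two bonds have to form and two have to break: H1-N6 and H5-C8 are new, while H1-N1 and B5-H5 are lost. As drawn, from left to right, this step is a transfer of two hydrogens from an amine borane to an imine.

Read from the left, the amine borane carries H1 on N1 and H5 on B5, with a positive formal charge on N1 and a negative one on B5. N1 also bears the methoxymethyl group. The imine has N6 joined to a four-membered carbon ring and doubly bonded to C8, a methylene end. On the right, the former H1 stands on N6 and the former H5 on C8, C8-N6 drops to a single bond, and both formal charges are gone.

How high is the barrier of this step, and what number does each other level put on it? What is the reaction energy at each level? How far does each of those barriers stand from the one at the level of the geometry?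

The saddle point and the minima on both sides were optimised at B3LYP-D3(BJ)/def2-SVP, and every other level in this account is a single point on those geometries. Here the level is B3LYP-D3(BJ)/def2-SVP in the gas phase, energies are told in electronic energy and a barrier is measured from the separated molecules, save where something else is named. The calculation finds a 4.2 kcal/mol barrier at B3LYP-D3(BJ)/def2-SVP in the gas phase, in electronic energy, above the separated molecules. A first single point assigns the saddle point a 9.1 kcal/mol barrier at M06-2X/6-31G(d)//B3LYP-D3(BJ)/def2-SVP in the gas phase, in electronic energy, above the separated molecules. The basis set is exchanged next, and the saddle point carries an 11.6 kcal/mol barrier at M06-2X/def2-TZVP//B3LYP-D3(BJ)/def2-SVP in the gas phase, in electronic energy, above the separated molecules. Another functional on that basis set brings a 13.3 kcal/mol barrier at ωB97M-V/def2-TZVP//B3LYP-D3(BJ)/def2-SVP in the gas phase, in electronic energy, above the separated molecules.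

Now the energy between the two sides of the equation. For the level of the geometry, the step comes out with a reaction energy of -31.2 kcal/mol at B3LYP-D3(BJ)/def2-SVP in the gas phase, in electronic energy, between the separate, relaxed molecules of the two sides. The first single point returns a reaction energy of -31.4 kcal/mol at M06-2X/6-31G(d)//B3LYP-D3(BJ)/def2-SVP in the gas phase, in electronic energy, between the separate, relaxed molecules of the two sides. The exchanged basis set brings a reaction energy of -32.0 kcal/mol at M06-2X/def2-TZVP//B3LYP-D3(BJ)/def2-SVP in the gas phase, in electronic energy, between the separate, relaxed molecules of the two sides. The other functional closes the series with a reaction energy of -30.6 kcal/mol at ωB97M-V/def2-TZVP//B3LYP-D3(BJ)/def2-SVP in the gas phase, in electronic energy, between the separate, relaxed molecules of the two sides.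

What remains is the distance of each barrier from the level of the geometry, taken in the same sequence. Going from B3LYP-D3(BJ)/def2-SVP to M06-2X/6-31G(d)//B3LYP-D3(BJ)/def2-SVP, in electronic energy in the gas phase, raises the barrier, counted from the separated molecules, by 4.9 kcal/mol. With the basis set exchanged as well, going from B3LYP-D3(BJ)/def2-SVP to M06-2X/def2-TZVP//B3LYP-D3(BJ)/def2-SVP, in electronic energy in the gas phase, raises the barrier, counted from the separated molecules, by 7.4 kcal/mol. For the other functional, going from B3LYP-D3(BJ)/def2-SVP to ωB97M-V/def2-TZVP//B3LYP-D3(BJ)/def2-SVP, in electronic energy in the gas phase, raises the barrier, counted from the separated molecules, by 9.1 kcal/mol.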